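How far along its path does the saddle point of the step `C/[N:1]=[N+:7](\C)[N-:6]C1CC1.C1C[CH:8]=[CH:4]O1>>C[N:1]1[N:7](C)[N:6](C2CC2)[C@@H:4]2OCC[C@H:8]12` lie, and where does that place it among the steps of its class?

The groups at the reacting atoms can be read straight off the structures. In the three-nitrogen chain of `C/[N:1]=[N+:7](\C)[N-:6]C1CC1`, N1 carries a methyl group, the central N7 carries a second methyl group, and N6 carries a cyclopropyl group, a ring of three carbons attached through one of them. N7 bears the formal positive charge and N6 the formal negative charge, while N1 is joined to N7 by a double bond and N7 to N6 by a single bond. In `[CH:8]1=[CH:4]OCC1` the double bond joins C8 and C4, and each of these two carbons carries one hydrogen. C4 is bonded directly to the ring oxygen, and C8 is bonded to a methylene group. A second methylene group links that one to the oxygen, which gives a ring of five atoms with one oxygen in it and the double bond inside the ring.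

The step drawn here, read from left to right, is a 1,3-dipolar cycloaddition of an azimine to an alkene.

Two bonds form between the partners. N1-C8 forms at one end of the chain and links the methyl-bearing nitrogen to the carbon with the methylene neighbour. N6-C4 forms at the other end and links the cyclopropyl-bearing nitrogen to the carbon with the oxygen neighbour. N1-N7 drops to a single bond, and C8-C4 drops to a single bond. Every atom of both partners stays in the product `C[N:1]1[C@H:8]2CCO[C@H:4]2[N:6](C2CC2)[N:7]1C`. The drawn product carries no formal charges, and each of its three nitrogens has three single bonds. The methyl groups stay on N1 and N7, and the cyclopropyl group stays on N6. C4 now bears the ring oxygen, N6, C8 and one hydrogen, while C8 bears N1, C4, the methylene group and one hydrogen. The three nitrogens, C4 and C8 make up a new ring that shares C4-C8 with the oxygen ring. At the saddle point the reacting atoms form a ring of five atoms, and the arrangement is exo. A path followed down from the saddle point reaches the complex of the two partners at one end and the product at the other.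

At B3LYP-D3(BJ)/def2-SVP in the gas phase: electronic energies, counted from the complex of the two partners; a bond's progress is the share made of its change in Wiberg bond order between the path's two ends. 13.8 kcal/mol up to the saddle point, -32.5 kcal/mol from end to end of the path. The saddle point has N1-C8 at 2.17 Å (bond order 0.35) and N6-C4 at 2.14 Å (bond order 0.33). The 45 steps of its class, computed alike, have a median of 39% for how far the two forming bonds have come at the saddle point, and eight of ten lie between 35% and 41%; here it is 35% on the mean: this step lies at the lower edge of that span. Of these steps the half with a reaction energy of -26.9 kcal/mol or under has its saddle points at a median of 38%, the other half at 40%: in this class the bonds have come less far at the saddle points of the more downhill steps; this step is of the more downhill half. Over 87 classes computed alike the classes' saddle points lie at a median of 27% in the most downhill third of the classes, by their median reaction energies (-107.9 kcal/mol to -31.5 kcal/mol), of 39% in the middle third and of 51% in the third at the uphill end (-9.5 kcal/mol to +39.7 kcal/mol); this step's class, at -26.9 kcal/mol, stands in the middle third; for related steps textbooks know this direction, the more downhill the earlier the saddle point, as the Hammond postulate.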